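`Cc1ccc(C[S@@+]([O-])c2nc3c([C:7](C)=[O:5])scc3[nH]2)nc1.[IrH+:6]<-1<-2<-3<-45(<-[NH:3](CC[O:1]5)C)<-[c]5([c]4([c-]3([c]1(C)[c]25C)C)C)C`

Look first at what stays put on both sides of the step: the methylated pyridine ring, its methylene link to the sulfinyl group, the imidazole ring fused to the thiophene ring, and the methylated ring on Ir6. Now you can follow the acetyl group on that thiophene ring as it meets the iridium complex: `Cc1ccc(C[S@@+]([O-])c2nc3c([C:7](C)=[O:5])scc3[nH]2)nc1.[IrH+:6]<-1<-2<-3<-45(<-[NH:3](CC[O:1]5)C)<-[c]5([c]4([c-]3([c]1(C)[c]25C)C)C)C>>Cc1ccc(C[S@@+]([O-])c2nc3c([C@H:7](C)[OH:5])scc3[nH]2)nc1.[Ir+:6]1<-2<-3<-4<-5(<-[c]6([c-]2(C)[c]5(C)[c]4(C)[c]63C)C)[O:1]CC[N:3]1C`. The step is the reduction of a carbonyl group by an iridium hydride and the amine bound beside it. What sits on the metal? The ligands on Ir6 at the start include pentamethylcyclopentadienyl and an amino alkoxide. The neural network potential OrbMol v2 yielded the coordinates and energies. The charges drawn on the metal and on its ring cancel, and the complex is neutral. Just this one step of the cycle was calculated. As the drawing has it, C7-H6 and O5-H3 form, and Ir6-H6 and N3-H3 break.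

The forecaster was given the drawing, the kind of step, the method and a note on the starting form, and no number. The forecaster read the metal as a saturated hydride, with the methylated ring and the alkoxide oxygen O1 pushing electrons onto it, which made H6 strongly hydridic. It reasoned that the amine N3 made H3 acidic enough to hydrogen bond to the carbonyl oxygen O5, setting up a delivery in which the substrate stayed off iridium. It pictured one concerted but uneven saddle point, with H6 well on its way to C7 while H3 stayed largely on N3, the proton transfer finishing downhill. It judged the metal fragment left behind short of electrons but helped by donation from N3 and O1, and it expected a step near neutral with the saddle point around the middle of the path. The forecaster also reasoned that the electron-rich fused thiophene ring made C7 somewhat less electrophilic, and that the methyl groups added some steric cost. Against that, the forecaster judged that the hydrogen-bonded starting minimum counted towards the barrier, while the sulfinyl and ring groups lay far from the reacting centre. From all this it expected a moderate barrier, with the forming bond between C7 and H6 still well stretched at the transition state and Ir6-H6 only a little lengthened.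

At the start and at the end the two drawn molecules form one complex. OrbMol v2 was fitted to ωB97M-V/def2-TZVPD; a small network trained at that level on similar steps corrected its electronic energies. The electronic energies include no zero-point energy, while a hydrogen moves in this step. How much energy does the step cost you? The measure is gas-phase electronic energy, from the starting minimum. The calculation shows a 16.8 kcal/mol barrier. The start is one located arrangement of the partners, in one conformer, which need not be the lowest. The guess of 11.0 kcal/mol for the barrier turned out 5.8 kcal/mol too low. End minus start is 0.4 kcal/mol, too little to call one the lower.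

Where does the hydride go? Ir6-H6 goes from 1.59 Å at the outset to 1.94 Å at the top, and at the top C7-H6 is 1.21 Å, at the finish 1.10 Å. For Ir6-H6 in the transition state the guess came to 1.75 Å, 0.19 Å too short. On C7-H6 in the transition structure the forecaster named 1.50 Å, which is 0.29 Å too long. At the saddle point the hydride lies nearer to carbon than to the metal but still bridges both, and the proton is on the move. And the proton? N3-H3 is 1.02 Å at the outset and 1.11 Å at the top, and at the finish O5-H3 comes to 0.98 Å. The saddle-point length of O5-H3 is left out, as the method fixes it less well. At the top the angle Ir6-H6-C7 comes to 155°, and at the top the angle N3-H3-O5 comes to 170°. O5-C7 passes from 1.22 Å through 1.32 Å at the top to 1.41 Å. Ir6-N3 runs from 2.16 Å at the outset to 2.11 Å at the top and to 1.97 Å at the finish, and Ir6-O1 reads 2.00 Å at the top, against 2.06 Å at the outset and 1.96 Å at the finish.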